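A: The forecaster saw the two drawn structures, `C/[C:6](=[N:9]\O)[C@H:2](O)[NH2:7]` and `C[C@:6]1([NH2:7])[N:9](O)[C@@H:2]1O`, the bonds that change, and the method. It saw no number of the calculation.

B: What do the drawings themselves say?

A: In the reactant the amino nitrogen N7 and a hydroxy group sit on C2, and C6 is double-bonded to the oxime nitrogen N9. In the product C2, C6 and N9 make a ring of three atoms, and N7 sits on C6. C6-N7 forms, C2-N9 forms, and C2-N7 breaks. The four reacting atoms make a ring of four at the saddle point.

B: How did the forecaster reason toward a height?

A: The forecaster reasoned that N9 would have to attack within a tight triangle. It thought that the amino group would sit as a bridge between the two carbons, and it expected that arrangement to be costly. The forecaster judged that the hydroxy group on C2 could steady positive character there, but it expected a costly step all the same.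

B: And the look of the transition state?

A: The forecaster expected the three-membered product to lie above the reactant, so it expected a late transition state. C2-N9 should then be advanced in its forming and C2-N7 stretched.

B: Then the geometry.

A: The calculation gives C6-N7 at 1.67 Å and C2-N9 at 2.24 Å and C2-N7 at 2.08 Å at the transition state.

B: How do the two bonds at C2 compare?

A: In length, C2-N9 at the transition state, 2.24 Å, is longer than C2-N7, 2.08 Å.

B: Before any word on bond orders, say what is meant.

A: In what comes next, by bond order is meant the Wiberg bond order in the IAO basis, by charge the IAO charge, at B3LYP-D3(BJ)/def2-SVP on the data set's geometries. On the new ring bond and the new bond of the amino group: the bond order of C2-N9 at the transition state, 0.15, is smaller than that of C6-N7, 0.63. The breaking bond shows a bond order of 0.39 for C2-N7 at the transition state.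

B: How far has each come?

A: For the three in turn: C6-N7 stands at 58% of its change in bond order, C2-N9 stands at 15% of its change in bond order, and C2-N7 stands at 62% of its change in bond order. As an average, the three forming and breaking bonds have made 45% of their change in bond order on average.

B: Now the energies. Under which convention?

A: Throughout, energies are given in electronic energy at B3LYP-D3/TZVP in the gas phase, unless something else is named, and a barrier is counted from the reactant as the data set optimised it on its own. Bond orders and charges are ours, at B3LYP-D3(BJ)/def2-SVP on the geometries of the RGD1 data set; the energies are that set's own, at B3LYP-D3/TZVP; the set assigned the saddle point to this reaction with a trained classifier, and it reports no path followed from it at a DFT level.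

B: How high is the climb?

A: The calculation gives a 77.5 kcal/mol barrier in electronic energy at B3LYP-D3/TZVP in the gas phase (above the reactant as the data set optimised it on its own). For the two sides it gives a 26.6 kcal/mol reaction energy in electronic energy at B3LYP-D3/TZVP in the gas phase (between the molecules of the two sides, each as the data set optimised it on its own).

B: And the way back?

A: For that direction the calculation gives a reverse barrier of 50.9 kcal/mol in electronic energy at B3LYP-D3/TZVP in the gas phase (above the product as the data set optimised it on its own).

B: Then item by item. The barrier?

A: On the barrier: the blind forecast of 52.0 kcal/mol for the barrier in electronic energy at B3LYP-D3/TZVP in the gas phase (above the reactant as the data set optimised it on its own) came out 25.5 kcal/mol too low.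

B: The position of the saddle point?

A: On the position: the blind forecast that the transition state would be late does not hold: the transition state is central.

B: The ring-closing distance?

A: On C2-N9: the blind forecast of 1.85 Å for C2-N9 at the transition state came out 0.39 Å too short.

B: And the breaking bond?

A: On C2-N7: the forecast of 2.05 Å for C2-N7 came out 0.03 Å too short, which counts as a hit.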